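Ring first. At the saddle point the reacting atoms form a ring of six atoms, and the step behind it is `COC(=O)[c:3]1o[cH:8][cH:4][cH:2]1.COC(OC)[CH:5]=[O:7]>>COC(=O)[C@@:3]12O[C@@H:8]([CH:4]=[CH:2]1)[C@@H:5](C(OC)OC)[O:7]2`. Four of those atoms belong to `COC(=O)[c:3]1[cH:2][cH:4][cH:8]o1`: C3, C2, C4 and C8, with the ester group on C3. The other two, C5 and O7, are the aldehyde group of `COC([CH:5]=[O:7])OC`, and C5 carries the dimethoxymethyl group.

Reading the drawing, two bonds form: C8-C5 and C3-O7. C5-O7 drops to a single bond. C2-C3 drops to a single bond, C8-C4 drops to a single bond, and C4-C2 rises to a double bond. In the product, C3 and C8 are bridgeheads, linked by the ring oxygen, by C2 and C4, and by O7 and C5. This saddle point is endo, the reference group being the dimethoxymethyl group.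

The step drawn here, read from left to right, is a hetero-Diels-Alder reaction of a diene with a heterodienophile.

The saddle point and the minima on both sides were optimised at B3LYP-D3(BJ)/def2-SVP, and each other level in these notes is a single point on those geometries. Open questions for this one saddle point: how far does each single-point level put the barrier from the reference value, and in which direction? What is the barrier itself at each one? What is the reaction energy at each?

Note to self on the convention: unless the sentence names something else, read every energy as electronic energy at B3LYP-D3(BJ)/def2-SVP in the gas phase and every barrier as measured from the separated molecules.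

Shifts come ahead of barriers, and I take the levels by their names, one functional after another, and within a name one basis set after another. Opening the list, with B3LYP-D3(BJ)/def2-SVP as the reference, B3LYP/6-31G(d)//B3LYP-D3(BJ)/def2-SVP gives a barrier, counted from the separated molecules, that is 7.1 kcal/mol higher, in electronic energy in the gas phase. Same name, other basis set: with B3LYP-D3(BJ)/def2-SVP as the reference, B3LYP/def2-SVP//B3LYP-D3(BJ)/def2-SVP gives a barrier, counted from the separated molecules, that is 7.7 kcal/mol higher, in electronic energy in the gas phase. A new name next: with B3LYP-D3(BJ)/def2-SVP as the reference, PBE0-D3(BJ)/def2-TZVP//B3LYP-D3(BJ)/def2-SVP moves the barrier, counted from the separated molecules, by no more than 0.5 kcal/mol, in electronic energy in the gas phase: the two values count as about the same. Now a third name in two basis sets, and the first of them: with B3LYP-D3(BJ)/def2-SVP as the reference, ωB97X-D/6-311+G(d,p)//B3LYP-D3(BJ)/def2-SVP gives a barrier, counted from the separated molecules, that is 3.1 kcal/mol higher, in electronic energy in the gas phase. The second of them closes the list: with B3LYP-D3(BJ)/def2-SVP as the reference, ωB97X-D/def2-TZVP//B3LYP-D3(BJ)/def2-SVP gives a barrier, counted from the separated molecules, that is 5.1 kcal/mol higher, in electronic energy in the gas phase.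

Now the barriers themselves, in the same order of levels and headed by the reference value: on the geometries optimised at B3LYP-D3(BJ)/def2-SVP, the saddle point's and those of the minima on both sides, the barrier in electronic energy above the separated molecules in the gas phase comes to 20.2 kcal/mol at B3LYP-D3(BJ)/def2-SVP, 27.3 kcal/mol at B3LYP/6-31G(d), 27.9 kcal/mol at B3LYP/def2-SVP, 19.7 kcal/mol at PBE0-D3(BJ)/def2-TZVP, 23.3 kcal/mol at ωB97X-D/6-311+G(d,p) and 25.3 kcal/mol at ωB97X-D/def2-TZVP.

That leaves the other end of the path, the product against the two starting molecules, taken in the same order. The reference entry is a reaction energy of 7.8 kcal/mol in electronic energy between the separate, relaxed molecules of the two sides at B3LYP-D3(BJ)/def2-SVP in the gas phase. The next two entries are a reaction energy of 14.5 kcal/mol in electronic energy between the separate, relaxed molecules of the two sides at B3LYP/6-31G(d)//B3LYP-D3(BJ)/def2-SVP in the gas phase and a reaction energy of 15.5 kcal/mol in electronic energy between the separate, relaxed molecules of the two sides at B3LYP/def2-SVP//B3LYP-D3(BJ)/def2-SVP in the gas phase. Then comes a reaction energy of 3.9 kcal/mol in electronic energy between the separate, relaxed molecules of the two sides at PBE0-D3(BJ)/def2-TZVP//B3LYP-D3(BJ)/def2-SVP in the gas phase. The final pair is a reaction energy of 5.9 kcal/mol in electronic energy between the separate, relaxed molecules of the two sides at ωB97X-D/6-311+G(d,p)//B3LYP-D3(BJ)/def2-SVP in the gas phase and a reaction energy of 7.6 kcal/mol in electronic energy between the separate, relaxed molecules of the two sides at ωB97X-D/def2-TZVP//B3LYP-D3(BJ)/def2-SVP in the gas phase.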